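I start with the drawing: `CO[C@@H:5]1[C:3](=O)[CH:7]=[C:9]1Oc1ccccc1>>CO/[CH:5]=[C:9](/Oc1ccccc1)[CH:7]=[C:3]=O`. The ring on the left has four carbon atoms. C5 carries a methoxy group and a hydrogen. C3, one neighbour of C5, is the carbonyl carbon. C9, the other neighbour of C5, carries a phenoxy group. C9 is joined by the ring double bond to C7, which bears one hydrogen. On the right the ring is gone, and the methoxy and phenoxy groups still sit on C5 and C9.

Which bonds change? C3-C5 breaks. C3-C7 rises to a double bond, and C3 keeps its oxygen. C9-C5 rises to a double bond. C7-C9 drops to a single bond.

As drawn, from left to right, this step is an electrocyclic ring opening of a cyclobutenone to a vinylketene.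

I have the bonds, so I turn to the energies. How high is the saddle point between these two minima? How far does that number differ from level to level? And what separates the two ends of the path?

The saddle point and the minima on both sides were optimised at B3LYP-D3(BJ)/def2-SVP, in gas phase. Every other level here is a single point on those structures. Barriers are counted from the reactant at its lowest located minimum; unless something else is named they are given in electronic energy, in the gas phase, at B3LYP-D3(BJ)/def2-SVP.

I begin with the shifts. My first stop is B3LYP/6-31G(d). In electronic energy in the gas phase, the change from B3LYP-D3(BJ)/def2-SVP to B3LYP/6-31G(d)//B3LYP-D3(BJ)/def2-SVP moves the barrier, counted from the reactant at its lowest located minimum, by 0.1 kcal/mol, which counts as about the same. My second stop is PBE0-D3(BJ)/def2-TZVP. In electronic energy in the gas phase, the change from B3LYP-D3(BJ)/def2-SVP to PBE0-D3(BJ)/def2-TZVP//B3LYP-D3(BJ)/def2-SVP moves the barrier, counted from the reactant at its lowest located minimum, by 0.7 kcal/mol, which counts as about the same.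

Now I write down the barriers themselves. The step has a 30.9 kcal/mol barrier in electronic energy above the reactant at its lowest located minimum at B3LYP-D3(BJ)/def2-SVP in the gas phase. Next I note a 31.0 kcal/mol barrier in electronic energy above the reactant at its lowest located minimum at B3LYP/6-31G(d)//B3LYP-D3(BJ)/def2-SVP in the gas phase. Then comes a 31.6 kcal/mol barrier in electronic energy above the reactant at its lowest located minimum at PBE0-D3(BJ)/def2-TZVP//B3LYP-D3(BJ)/def2-SVP in the gas phase.

Now the two ends of the path. For this step I note a -1.2 kcal/mol reaction energy in electronic energy between the reactant and the product, each at its lowest located minimum at B3LYP-D3(BJ)/def2-SVP in the gas phase. Beside it I put a 0.7 kcal/mol reaction energy in electronic energy between the reactant and the product, each at its lowest located minimum at B3LYP/6-31G(d)//B3LYP-D3(BJ)/def2-SVP in the gas phase. Then comes a 2.1 kcal/mol reaction energy in electronic energy between the reactant and the product, each at its lowest located minimum at PBE0-D3(BJ)/def2-TZVP//B3LYP-D3(BJ)/def2-SVP in the gas phase.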